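What happens when carbamic acid meets this enamine, and how much does the barrier of the step depend on the calculation behind it?

Look at the groups on the reacting atoms in `N[C:3](O)=[O:1].C/[CH:9]=[CH:6]\N>>C[C@H:9]1[C@@:3](N)(O)[O:1][C@H:6]1N`: in carbamic acid, C3 bears an amino group and a hydroxyl group and is double-bonded to O1, and in the enamine, the double bond C6-C9 has a methyl group and one hydrogen on C9, an amino group and one hydrogen on C6.

Sorted by what happens to the bonds, this step stands with steps that start from two molecules, from a public data set, recomputed alike, in which likewise a carbon-carbon bond forms, a carbon-oxygen bond forms, a carbon-carbon double bond becomes a single bond and a carbon-oxygen double bond becomes a single bond. The sorting looks at the changing bonds and at which of them share an atom, at nothing beyond in the molecules; the members hold up to 10 non-hydrogen atoms.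

Two bonds form: C9-C3 joins the methyl-bearing alkene carbon to the acid carbon, and C6-O1 joins the amino-bearing alkene carbon to the acid's doubly bonded oxygen. C6-C9 drops to a single bond, and C3-O1 drops to a single bond. At the saddle point, the reacting atoms form a ring of four atoms.

New in the product `C[C@@H:9]1[C@H:6](N)[O:1][C@:3]1(N)O` is a ring of one oxygen and three carbons, with O1 linking C3 and C6. C3 now bears the amino group and the hydroxyl group beside its ring bonds to O1 and C9, C6 bears an amino group and a hydrogen, and C9 bears a methyl group and a hydrogen.

Counted from the separated molecules: electronic energies, gas phase, geometries from B3LYP-D3(BJ)/def2-SVP throughout. 41.6 kcal/mol at M06-2X/def2-TZVP, 40.0 kcal/mol at ωB97M-V/def2-TZVP: this step's barrier moves by -1.6 kcal/mol between the two. For that change the class's median is -1.5 kcal/mol over 193 steps computed alike; eight of ten lie between -2.3 kcal/mol and -0.9 kcal/mol; this step lies inside that span. What to allow for on a next step of this class computed alike: 0.8 kcal/mol around the barrier at M06-2X/def2-TZVP with the class's median added, as in eight of ten or more of these steps. Taken as it is, this step's barrier at M06-2X/def2-TZVP misses the one at ωB97M-V/def2-TZVP by 1.6 kcal/mol; with the median added the sum reads 40.1 kcal/mol and misses by 0.1 kcal/mol: within the allowance. This step belongs to the 193 steps counted.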